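How high is the barrier that separates the trifluoromethyl radical and the substrate from their product? The reaction as drawn is `c1c(ccc(Cl)c1)C(=O)[C:2](Cn1ncnc1)=[CH2:8].F[C:6](F)F>>c1c(ccc(c1)C([C:2]([CH2:8][C:6](F)(F)F)Cn1ncnc1)=O)Cl`. The change drawn is an attack of a carbon radical on the methylene carbon of an alkene that bears a carbonyl group. One bond forms, C8-C6, between the methylene carbon C8 and the radical carbon C6, which bears three fluorine atoms. No bond breaks, but C8-C2, the double bond of the substrate, becomes a single bond in the product, where C2 carries the unpaired electron. C2 bears the carbonyl group and a methylene group. The carbonyl carbon also holds a chlorophenyl ring, and the methylene group links to a nitrogen atom of a five-membered ring with three nitrogen atoms. Two questions arise: how far apart are C8 and C6 in the transition structure, and how much has C8-C2 stretched there? The substrate has C8-C2 at 1.33 Å at the reactant end of the path. The computed saddle geometry has C8-C6 at 2.49 Å at the saddle point and C8-C2 measuring 1.34 Å at the transition state. The two bonds then come to C8-C6 measuring 1.51 Å at the path's end and C8-C2 measuring 1.49 Å in the path's last minimum. Next comes the energy. For what comes next, the zero is the partners' complex, with gas-phase free energy (298 K, 1 atm, low modes treated after Grimme). OrbMol v2 (a neural network potential) supplied both energies and geometries. The calculation gives the addition a barrier that comes to 2.9 kcal/mol. Where does the product lie in energy? This step has a -40.6 kcal/mol reaction energy from the first minimum to the last. A single conformer and arrangement of the partners was followed, and a lower one may exist. The potential aims to copy ωB97M-V/def2-TZVPD.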